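Here is the reaction as drawn: `C[C@:7]1(F)[CH:6]=[CH:3][O:9]1>>C/[C:7](F)=[CH:6]/[CH:3]=[O:9]`. Start at C7. This ring carbon carries a methyl group and a fluorine, and it is also bonded to O9 and to C6, so four different groups meet there and C7 is a stereocentre. On one side of C7 sits the ring oxygen O9. On the other side sits C6, a carbon with one hydrogen, joined by a double bond to C3, which also has one hydrogen. C3 closes the loop through its bond to O9. That makes a four-membered ring of one oxygen and three carbons, with one double bond in it. C6 and C3 carry hydrogen and nothing else, so both substituents of the ring stand on C7.

Now the right-hand side, `C/C(F)=C/C=O`. The ring is gone. What remains is an open chain: the carbon with the methyl group and the fluorine, then a carbon with one hydrogen, then an aldehyde carbon with its oxygen. Nothing is added and nothing leaves, so the two structures are isomers, the same atoms joined up differently.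

Matching the two drawings atom by atom gives the changes. O9-C7 breaks, and it is the one bond lost outright. O9-C3 rises to a double bond, and C3 becomes the aldehyde carbon. C6-C7 rises to a double bond, and C3-C6 drops to a single bond. C7 ends up as a double-bond carbon bearing methyl and fluorine, and its stereocentre is gone. As drawn, the methyl group stands across the new double bond from C3, with the fluorine on the side of C3.

How high is the barrier to this ring opening?

No structure was relaxed in a solvent: each number there rests on single points at the gas-phase geometries and is set against the gas phase; energies are electronic, at B3LYP-D3(BJ)/def2-SVP, the barrier counted from the minimum at the reactant end of the path; 0.5 kcal/mol or less counts as about the same. In the calculation, the opening of `C[C@:7]1(F)[CH:6]=[CH:3][O:9]1` has a barrier of 25.4 kcal/mol in the gas phase. For acetonitrile, the conductor-like model lowers the barrier by 2.0 kcal/mol; SMD lowers it by 1.6 kcal/mol. For toluene, the conductor-like model lowers the barrier by 1.1 kcal/mol; SMD lowers it by 0.7 kcal/mol. Of the two solvents in the conductor-like model, acetonitrile gives the lower barrier, by 0.9 kcal/mol. The charges are IAO charges. The labelled atoms are C3, C6, C7 and O9, the atoms of the ring as drawn: at them O9-C7 breaks, O9-C3 rises to a double bond, C6-C7 rises to a double bond and C3-C6 drops to a single bond. The labelled atoms bear 0.29 e more charge, whatever its sign, at the transition state than at the reactant end of the path. In every 100 steps computed alike whose labelled atoms bear over 0.10 e more charge, signs aside, at the transition state, acetonitrile in the conductor-like model lowers the barrier in 64, raises it in 16 and leaves it about the same in 20: this step belongs to the 64 with the lower barrier; in SMD acetonitrile lowers this step's barrier.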